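`C/[N:9]=[C:8](\c1cccc(Cl)c1)[O:7][c:6]1ccccc1`

A plain phenyl ring on O7, a meta-chlorophenyl ring on C8 and a methyl group on N9: these are the groups at the reacting atoms of `C/[N:9]=[C:8](\c1cccc(Cl)c1)[O:7][c:6]1ccccc1>>C[N:9]([C:8](c1cccc(Cl)c1)=[O:7])[c:6]1ccccc1`. The step drawn here, read from left to right, is a Chapman rearrangement.

What is the starting molecule? It is an imidate. C8 is joined to O7 by a single bond and to N9 by a double bond, and its third substituent is the chlorinated ring. O7 links C8 to C6, a ring carbon of the phenyl group. The two ring positions next to C6 carry hydrogen, and so do the two ring positions next to the carbon that joins the chlorinated ring to C8.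

Which atoms react? The chain runs C6, O7, C8, N9, and as drawn N9 has no bond to C6. One molecule enters the step and one leaves it. Reactant and product are isomers, and neither carries a formal charge.

Which bonds change? C6-O7 breaks and C6-N9 forms, so the phenyl group passes from oxygen to nitrogen. O7-C8 rises to a double bond, and C8-N9 drops to a single bond.

What stays as it was? The chlorine atom, the methyl group on N9 and the link between C8 and the chlorinated ring stand on both sides as drawn.

What is new in the product? `C[N:9]([C:8](=[O:7])c1cccc(Cl)c1)[c:6]1ccccc1` is a tertiary amide: C8 now bears a carbonyl group, and N9 bears three carbon substituents.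

Gas phase, electronic energies, barriers from the reactant at its lowest located minimum; the geometries come from B3LYP-D3(BJ)/def2-SVP. 39.8 kcal/mol at B3LYP-D3(BJ)/def2-SVP, 39.8 kcal/mol at B3LYP-D3(BJ)/def2-TZVP: this step's barrier moves by 0.0 kcal/mol between the two. Over 102 steps of the class, computed alike, that change has a median of -0.5 kcal/mol; its middle eight tenths run from -1.8 kcal/mol to +0.1 kcal/mol: this step lies inside that span. Between B3LYP-D3(BJ)/def2-SVP and B3LYP-D3(BJ)/def2-TZVP the class's median move is small, -0.5 kcal/mol: on a next step of this class computed alike it is the allowance that counts: 1.3 kcal/mol around the barrier at B3LYP-D3(BJ)/def2-SVP with the median added, as in eight of ten or more of these steps. For this step the sum is 39.3 kcal/mol and the barrier at B3LYP-D3(BJ)/def2-TZVP 39.8 kcal/mol: 0.5 kcal/mol apart, within the allowance.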